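`C[N:2]=[N+:5]=[N-:3].COC(=O)[C:9]#[C:1]C(F)(F)F`

Two bonds have to be made: N2-C9 and N3-C1. Nothing breaks outright, and every atom of both reactants ends up in the one product. N5-N3 is drawn as a double bond in the azide and C9-C1 as a triple bond in the alkyne; both end up as bonds of the new ring.

The azide is methyl azide, `CN=[N+]=[N-]`, with labels `C[N:2]=[N+:5]=[N-:3]`. It is a chain of three nitrogens running N2, N5, N3. The methyl group stands on N2, N5 in the middle carries the formal plus charge, and the terminal N3 carries the formal minus charge and has no substituent.

The other reactant is the alkyne `COC(=O)C#CC(F)(F)F`, with labels `COC(=O)[C:9]#[C:1]C(F)(F)F`. C9 and C1 are the two carbons of its triple bond, and neither bears a hydrogen. C9 carries the methyl ester group, attached through the carbonyl carbon. C1 carries the trifluoromethyl group.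

The product is the triazole `COC(=O)c1c(C(F)(F)F)nnn1C`, with labels `COC(=O)[c:9]1[n:2](C)[n:5][n:3][c:1]1C(F)(F)F`. Its ring has five atoms, three nitrogens and two carbons. Going round it, the order is N2, N5, N3, C1, C9, and back to N2. Every substituent stays on the atom it started from: the methyl group on N2, the ester group on C9, the trifluoromethyl group on C1. So the methyl and ester groups stand on neighbouring ring atoms, and C1, with the trifluoromethyl group, is the ring neighbour of N3. N5 and N3 carry no substituent in the product, and the drawing of the product has no formal charges.

This reaction's class has a card, which rests on 56 reactions of our own computing; each is, as drawn, a 1,3-dipolar cycloaddition of an azide to an alkyne, and has a path that joins its two ends; all of them pair an azide with an internal alkyne or ethyne. The level is ωB97M-V/def2-TZVP//B3LYP-D3(BJ)/def2-SVP in the gas phase, the energies are electronic, and a barrier counts from the separated molecules. The card's median barrier is 20.0 kcal/mol, and eight of ten of its barriers lie between 15.1 kcal/mol and 21.6 kcal/mol. As an estimate for a member left out, the median of the others has a mean absolute error of 2.0 kcal/mol; for 75% of the members it lies within two kcal/mol. The card's estimate for this reaction, made without it, comes to 20.0 kcal/mol. Its calculated barrier is 12.8 kcal/mol. Among the card's barriers this one lies under the lower end of the span that holds eight of ten. The estimate is 7.2 kcal/mol too high; this miss is larger than the card's mean error, 2.0 kcal/mol. At the saddle point, N2-C9 measures 2.15 Å to 2.30 Å in eight of ten of the card's reactions, 2.23 Å by the card's estimate and 2.18 Å in the calculation; N3-C1 measures 2.12 Å to 2.25 Å in eight of ten of the card's reactions, 2.16 Å by the card's estimate and 2.17 Å in the calculation. As judged by how far its bonds have changed, the saddle point is early.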